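The forecaster reasoned first from the drawn structures alone. The step before it was this: `O=c1o[cH:2][cH:5][cH:3][c:4]1F.Br[C:6]#[CH:1]>>O=C1O[C@@H:2]2[CH:5]=[CH:3][C@@:4]1(F)[CH:1]=[C:6]2Br`. The step drawn here, read from left to right, is a Diels-Alder reaction of a 2-pyrone with an alkyne. Partner A is `O=c1o[cH:2][cH:5][cH:3][c:4]1F`, which bears C2, C3, C4 and C5, and partner B is `[CH:1]#[C:6]Br`, which bears C1 and C6.

The ring of partner A has six atoms. C2 carries the ring oxygen, C4 carries the fluorine, and C4 is also bonded to the carbonyl carbon. In partner B, C6 carries the bromine and C1 a hydrogen. Two bonds form, C4-C1 and C2-C6, and in the drawn product C2 and C4 are the bridgeheads of a bicyclic lactone. C3-C5 rises to a double bond, while C5-C2 and C4-C3 each drop to a single bond and C1-C6 drops from a triple to a double bond.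

The forecaster reasoned that the pyrone would be a reluctant diene because the step would give up the delocalization of its ring. It judged that a bare haloalkyne would be only a moderate dienophile. It expected some help from the bicyclic product. The forecaster inferred a value for the barrier above the complex of the two partners from these thoughts.

The two forming bonds called for a second line of reasoning. The forecaster mistook C2 for the electron-rich end of the diene with the larger frontier-orbital amplitude, though in a 2-pyrone this oxygen-bearing carbon is the electrophilic end. On the same mistaken view, it thought that C4 would be electron-poorer, with the carbonyl beside it and the fluorine on it, though that carbonyl draws π density mainly from C3 and C2. The forecaster assumed that the bromine-bearing C6 would be the more polarizable alkyne carbon. It reasoned that C2 and C6 would make the better-matched pair, and it expected C2-C6 to be the more advanced bond. C4-C1 should engage later, and the forecaster guessed a length for each of the two bonds on that footing. It pictured the transition state as central.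

In the calculation, the path has a single stage. Unless something else is named, an energy here is an electronic energy at ωB97M-V/def2-TZVP on geometries from B3LYP-D3(BJ)/def2-SVP in the gas phase, and a barrier is counted from the complex of the two partners.

Which pair of frontier orbitals stands nearest in energy? The isolated partners have the HOMO of partner A at -6.8 eV at B3LYP-D3(BJ)/def2-SVP and the LUMO of partner A at -2.0 eV at B3LYP-D3(BJ)/def2-SVP. For the alkyne partner the calculation places the HOMO of partner B at -7.4 eV at B3LYP-D3(BJ)/def2-SVP and the LUMO of partner B at 0.0 eV at B3LYP-D3(BJ)/def2-SVP. The gap from the HOMO of partner B to the LUMO of partner A at B3LYP-D3(BJ)/def2-SVP, 5.4 eV, is smaller than the gap from the HOMO of partner A to the LUMO of partner B at B3LYP-D3(BJ)/def2-SVP, 6.8 eV.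

What does it cost to bring the two molecules into the shapes they have at the saddle point? The electronic distortion energy of partner A at B3LYP-D3(BJ)/def2-SVP in the gas phase, 16.9 kcal/mol, is larger than that of partner B, 13.7 kcal/mol. The 16.9 kcal/mol of electronic energy to distort partner A, the 13.7 kcal/mol of electronic energy to distort partner B and the electronic interaction energy of -13.9 kcal/mol between them add up to the barrier of 16.7 kcal/mol in electronic energy above the separated molecules at B3LYP-D3(BJ)/def2-SVP in the gas phase.

The height that matters for this comparison comes from the complex. The computed path has a barrier in electronic energy above the complex of the two partners at ωB97M-V/def2-TZVP//B3LYP-D3(BJ)/def2-SVP in the gas phase that comes to 25.4 kcal/mol. The blind forecast of 27.0 kcal/mol for the barrier in electronic energy above the complex of the two partners at ωB97M-V/def2-TZVP//B3LYP-D3(BJ)/def2-SVP in the gas phase was 1.6 kcal/mol too high, which counts as a hit. The step as a whole comes to a reaction energy of -41.0 kcal/mol in electronic energy between the minima at the two ends of the path at ωB97M-V/def2-TZVP//B3LYP-D3(BJ)/def2-SVP in the gas phase.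

Now the geometry of the saddle point, one forming bond at a time. The optimised structure has a C4-C1 distance of 2.27 Å at the transition state. The forecast of 2.36 Å for C4-C1 was 0.09 Å too long, which counts as a hit. The partner bond on the other side of the ring shows a C2-C6 distance of 2.23 Å. The forecast of 2.22 Å for C2-C6 was 0.01 Å too short, which counts as a hit. For scale, the drawn product is reached with a C4-C1 distance of 1.52 Å at the product end of the path and a C2-C6 distance of 1.52 Å.

How far have the bonds come at the saddle point? Here by bond order is meant the Wiberg bond order in the IAO basis, by charge the IAO charge, at B3LYP-D3(BJ)/def2-SVP. The new contacts carry a C4-C1 bond order of 0.28 at the transition state and a C2-C6 bond order of 0.32. Inside the pyrone ring the calculation has a C5-C2 bond order of 1.40, a C3-C5 bond order of 1.43 and a C4-C3 bond order of 1.37. The alkyne keeps a C1-C6 bond order of 2.46. Between the two molecules, partner A has given up 0.06 e of charge at the transition state, and partner B has taken up 0.06 e of charge at the transition state. In terms of progress, C4-C1 has covered 29% of the way to its product bond order at the transition state, and C2-C6 has covered 32% of the way to its product bond order. The two forming bonds have made 31% of their change in bond order on average. The blind forecast that the transition state would be central does not hold: this is an early transition state.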